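The ring of atoms in which the bonds change can be read off the reaction as drawn: `C[C:4]1=[CH:8]C[CH:9]=[CH:5]1.CCOC(=O)[C:1]#[CH:6]>>CCOC(=O)[C:1]1=[CH:6][C@@H:9]2C[C@H:8]1[C:4](C)=[CH:5]2`. At the saddle point the reacting atoms C8, C4, C5, C9, C6 and C1 form a ring of six atoms. On the left, the diene runs C8, C4, C5, C9 inside a five-membered ring, with the methyl group on C4. The second molecule brings the triple bond C1-C6, with the ester group on C1.

Which bonds change? Two bonds form, C8-C1 and C9-C6. C4-C5 rises to a double bond. C8-C4 and C5-C9 each drop to a single bond. C1-C6 drops to a double bond.

As drawn, from left to right, this step is a Diels-Alder reaction with an alkyne as the dienophile. Turning an acyl group about its bond to the alkyne carbon can give more than one saddle point, and only one of them is given here, so its barrier is not shown to be the lowest; in a check of twelve reactions of ester and ketone alkynes (b3lyp-d3bj with def2-svp, three starts each, one group turned) two or three were found, the next about as high as the lowest on ten.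

Where do the structures come from? The saddle point and the minima on both sides were optimised at B3LYP-D3(BJ)/def2-SVP in the gas phase. Every other level named below is a single point on those geometries.

How high is the barrier at the geometry's own level? Unless something else is named, barriers are counted from the separated molecules and given in electronic energy, in the gas phase, at B3LYP-D3(BJ)/def2-SVP. The calculation gives a barrier of 9.1 kcal/mol in electronic energy above the separated molecules at B3LYP-D3(BJ)/def2-SVP in the gas phase.

What do the single points give for this same saddle point? The next two levels share a functional and differ in basis set. One of them yields a barrier of 14.1 kcal/mol in electronic energy above the separated molecules at M06-2X/6-311+G(d,p)//B3LYP-D3(BJ)/def2-SVP in the gas phase. Its partner yields a barrier of 15.7 kcal/mol in electronic energy above the separated molecules at M06-2X/def2-TZVP//B3LYP-D3(BJ)/def2-SVP in the gas phase. Another functional, on the basis set of the geometry, has a barrier of 6.7 kcal/mol in electronic energy above the separated molecules at PBE0-D3(BJ)/def2-SVP//B3LYP-D3(BJ)/def2-SVP in the gas phase. The last pair again shares a functional. On the basis set of the geometry it shows a barrier of 13.6 kcal/mol in electronic energy above the separated molecules at ωB97X-D/def2-SVP//B3LYP-D3(BJ)/def2-SVP in the gas phase. With the other basis set the calculation gives a barrier of 15.8 kcal/mol in electronic energy above the separated molecules at ωB97X-D/6-311+G(d,p)//B3LYP-D3(BJ)/def2-SVP in the gas phase.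

And the whole step, from the separate reactants to the product? The geometry's own level yields a reaction energy of -44.5 kcal/mol in electronic energy between the separate, relaxed molecules of the two sides at B3LYP-D3(BJ)/def2-SVP in the gas phase. The first pair of single points has a reaction energy of -42.1 kcal/mol in electronic energy between the separate, relaxed molecules of the two sides at M06-2X/6-311+G(d,p)//B3LYP-D3(BJ)/def2-SVP in the gas phase and a reaction energy of -40.0 kcal/mol in electronic energy between the separate, relaxed molecules of the two sides at M06-2X/def2-TZVP//B3LYP-D3(BJ)/def2-SVP in the gas phase. The next single point shows a reaction energy of -54.8 kcal/mol in electronic energy between the separate, relaxed molecules of the two sides at PBE0-D3(BJ)/def2-SVP//B3LYP-D3(BJ)/def2-SVP in the gas phase. The last pair has a reaction energy of -49.8 kcal/mol in electronic energy between the separate, relaxed molecules of the two sides at ωB97X-D/def2-SVP//B3LYP-D3(BJ)/def2-SVP in the gas phase and a reaction energy of -44.1 kcal/mol in electronic energy between the separate, relaxed molecules of the two sides at ωB97X-D/6-311+G(d,p)//B3LYP-D3(BJ)/def2-SVP in the gas phase.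

How far does each barrier stand from that of the geometry's own level? For the first pair, going from B3LYP-D3(BJ)/def2-SVP to M06-2X/6-311+G(d,p)//B3LYP-D3(BJ)/def2-SVP, in electronic energy in the gas phase, raises the barrier, counted from the separated molecules, by 5.0 kcal/mol. With the other basis set of that pair, going from B3LYP-D3(BJ)/def2-SVP to M06-2X/def2-TZVP//B3LYP-D3(BJ)/def2-SVP, in electronic energy in the gas phase, raises the barrier, counted from the separated molecules, by 6.6 kcal/mol. For the single functional that stands between the two pairs, going from B3LYP-D3(BJ)/def2-SVP to PBE0-D3(BJ)/def2-SVP//B3LYP-D3(BJ)/def2-SVP, in electronic energy in the gas phase, lowers the barrier, counted from the separated molecules, by 2.4 kcal/mol. The last pair opens on the basis set of the geometry, where going from B3LYP-D3(BJ)/def2-SVP to ωB97X-D/def2-SVP//B3LYP-D3(BJ)/def2-SVP, in electronic energy in the gas phase, raises the barrier, counted from the separated molecules, by 4.5 kcal/mol. And for its partner, going from B3LYP-D3(BJ)/def2-SVP to ωB97X-D/6-311+G(d,p)//B3LYP-D3(BJ)/def2-SVP, in electronic energy in the gas phase, raises the barrier, counted from the separated molecules, by 6.7 kcal/mol.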